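Start with me at the reactant end of the path, where every bond stands as drawn on the left of this scheme: `C[C@@H:2]1[CH:6]=[C:5](C2CCCC2)[CH2:3][C:9](=O)[O:7]1>>C/[CH:2]=[CH:6]\[C:5](C1CCCC1)=[CH2:3].O=[C:9]=[O:7]`. As drawn, from left to right, this step is a retro-hetero-Diels-Alder loss of carbon dioxide from a 3,6-dihydro-2-pyranone to a diene.

Now read the left side with me, atom by atom. You have a six-membered ring with one oxygen in it. Walk round it from that oxygen, O7. O7 is bonded to C9, the carbonyl carbon, which carries a second oxygen outside the ring. C9 is bonded to C3, a methylene carbon, and C3 is bonded to C5. C5 carries the cyclopentyl group and shares a double bond with C6. C6 is bonded to C2, which carries the methyl group and closes the ring through O7.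

Then read the right side. C9 has left with both its oxygens, as `O=[C:9]=[O:7]`, and the remaining chain runs C3, C5, C6, C2, with a double bond at each end. You can count what has to happen: two bonds break, C3-C9 and C2-O7. C3-C5 rises to a double bond, and so does C6-C2. O7-C9 rises to a double bond as well, and C5-C6 drops to a single bond. All of that you can read off the drawing. What the drawing leaves open is where the transition state stands, how high it is, and how the two breaking bonds share the work.

You need two conventions to follow me. For the energies, unless something else is named, barriers are counted from the minimum at the reactant end of the path and given in electronic energy, in the gas phase, at B3LYP-D3(BJ)/def2-SVP. For the bonds, by bond order is meant the Wiberg bond order in the IAO basis, by charge the IAO charge.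

Now put your eye on C3-C9 and C2-O7, the two bonds that break. In the calculation, at 25% of the stretch of the path in which the bonds change, the electronic energy at B3LYP-D3(BJ)/def2-SVP in the gas phase is 28.9 kcal/mol above the minimum at the reactant end of the path, with C3-C9 at 1.56 Å (bond order 0.90), C2-O7 at 1.94 Å (0.60).

Where does the transition state lie? The transition state is reached at 54% of the stretch of the path in which the bonds change. Judged by how far the bond changes have come at the transition state, 54% on average (under 40% early, over 60% late), the transition state is central; the per cent of the stretch says where it lies on the way, which is another measure.

How high does the path go? The calculation finds a barrier of 40.1 kcal/mol at B3LYP-D3(BJ)/def2-SVP in the gas phase, in electronic energy, above the minimum at the reactant end of the path. Beside it stands a barrier of 46.5 kcal/mol at ωB97M-V/def2-TZVP//B3LYP-D3(BJ)/def2-SVP in the gas phase, in electronic energy, above the minimum at the reactant end of the path.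

Which of the two breaking bonds has come further at that saddle point? At the transition state, C3-C9 is less advanced than C2-O7.

Go on now to C3-C9 and C2-O7 once more. On the computed path, at 74% of the stretch of the path in which the bonds change, the electronic energy at B3LYP-D3(BJ)/def2-SVP in the gas phase is 34.5 kcal/mol above the minimum at the reactant end of the path, with C3-C9 at 1.98 Å (bond order 0.34), C2-O7 at 2.48 Å (0.06).

At 74% of that stretch the path is not yet at its end: the energy there lies 31.8 kcal/mol above the minimum at the product end of the path. For the whole step the calculation gives a reaction energy of 2.7 kcal/mol at B3LYP-D3(BJ)/def2-SVP in the gas phase, in electronic energy, between the minima at the two ends of the path.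

And do the two bonds change together or one after the other? Along the path C3-C9 lags behind C2-O7. In numbers, C2-O7 reaches half of its change at 37% of the stretch of the path in which the bonds change, and C3-C9 reaches half of its change at 65% of that stretch.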